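In `CC(C)OC[C:7]1([F:1])[N:6]=[N:4]1>>CC(C)OC[C:7][F:1].[N:6]#[N:4]` no bond has to be made between separate atoms, and the two bonds that have to break are C7-N6 and C7-N4.

The step drawn here, read from left to right, is a loss of dinitrogen from a diazirine to a carbene.

What does the reactant look like? It is a three-membered ring of C7, N6 and N4, with a double bond between N6 and N4. C7 is the only carbon of the ring. Outside the ring it carries F1 and a methylene carbon. That methylene carbon leads through an ether oxygen to an isopropyl group.

What is new in the products? N6 and N4 make up dinitrogen, `[N:6]#[N:4]`, where N6-N4 rises to a triple bond. In `CC(C)OC[C:7][F:1]` the ring is gone, and C7 bears two bonds, one to F1 and one to the methylene carbon.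

In the steps of this class one molecule passes through the saddle point; either barrier is a height above the reactant at its lowest located minimum; energies, harmonic frequencies and geometries are from B3LYP-D3(BJ)/def2-SVP, the gas ideal, 1 atm, 298.15 K.

Zero-point energy, thermal enthalpy and entropy all change on the way up; the first two changes, and minus the temperature times the third, make the electronic barrier a free energy of activation.

This step shows 36.6 kcal/mol as electronic barrier and 33.7 kcal/mol in free energy, hence a correction of -2.9 kcal/mol.

Taken alone the entropy term amounts to -0.8 kcal/mol; with one molecule, translation is kept and rotation nearly so, and what changes is vibration.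

-2.3 kcal/mol is the median correction over 106 of the class's steps, and -3.0 kcal/mol to -1.3 kcal/mol holds four in five of them; the step told here lies inside that range.

Taking 2.3 kcal/mol off the electronic barrier of each of these steps gave the one in free energy to within 1.0 kcal/mol in at least four cases in five: the margin to keep.

What the median correction gives here, 34.3 kcal/mol, misses the computed 33.7 kcal/mol by 0.6 kcal/mol: inside the margin.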